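The forecaster could see the two structures, the bonds that change, the level and the medium, and it saw none of the computed energies, lengths or bond orders. The drawing it had in front of it is `C[SiH:9](C)[CH2:4][C:8](c1cc(F)cc(F)c1)=[O:3]>>C[SiH:9](C)[O:3][C:8](c1cc(F)cc(F)c1)=[CH2:4]`. The step drawn here, read from left to right, is a 1,3-shift of a silyl group from carbon to oxygen. On the left, silicon carries one hydrogen and two methyl groups and is bonded to the methylene carbon C4. That carbon is joined to the carbonyl carbon C8, and C8 also bears a phenyl ring with two fluorines. On the right, the same silicon group sits on O3, and C4 has become a methylene end. Si9-O3 forms and Si9-C4 breaks, while C8-O3 drops to a single bond and C4-C8 rises to a double bond.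

The forecaster pictured one motion through a four-membered arrangement of Si9, C4, C8 and O3. It reasoned that silicon could expand to five neighbours, but mistakenly put both C4 and O3 in axial-like positions of a roughly trigonal bipyramidal centre, where so small a ring lets at most one of them be axial. The forecaster thought that the hydrogen and the small methyl groups would leave silicon easy to approach, and that this would keep the barrier in check. It argued that the aryl ketone with its two ring fluorines would stabilise the charge separation, and that the barrier should come out somewhat under that of a purely aliphatic ketone of this kind. The forecaster assumed that swapping a silicon-carbon bond for a much stronger silicon-oxygen bond would pull the transition state a little toward the reactant side. It judged that this four-centre shift would still stay balanced, and that both partial bonds would be about equally stretched. The forecaster concluded that the transition state would be central. It expected Si9-C4 to be stretched beyond its normal length and Si9-O3 to stay longer than a finished bond.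

Now to the optimised structures. For the bond that leaves silicon, they give Si9-C4 measuring 1.91 Å at the reactant end of the path and Si9-C4 measuring 2.27 Å at the transition state. The forecast of 2.25 Å for Si9-C4 is 0.02 Å shorter than the calculated value and counts as a hit. On the oxygen side, the calculation has Si9-O3 measuring 1.70 Å at the product end of the path and Si9-O3 measuring 1.97 Å at the transition state. The forecast of 2.05 Å for Si9-O3 is 0.08 Å longer than the calculated value and counts as a hit.

Lengths are one measure of a bond, and bond orders are another. Charges are IAO charges and bond orders are Wiberg bond orders in the IAO basis, at B3LYP-D3(BJ)/def2-SVP. Around silicon, the calculation shows Si9-O3 with a bond order of 0.42 at the transition state and Si9-C4 with a bond order of 0.39. In the carbon and oxygen frame stand C4-C8 with a bond order of 1.34 and C8-O3 with a bond order of 1.37. Si9-O3 has covered 55% of the way to its product bond order, and Si9-C4 has covered 55% of the way to its product bond order. At the transition state, Si9-C4 and Si9-O3 are about equally far along. The two forming and breaking bonds have made 55% of their change in bond order on average at the transition state, with a synchronicity of 1.00 at the transition state. The path has a single stage. On where the transition state sits along the path, the blind forecast that the transition state would be central holds: the transition state is central.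

What remains is the energy of the step. Unless something else is named, an energy here is an enthalpy at ωB97M-V/def2-TZVP on geometries from B3LYP-D3(BJ)/def2-SVP in the gas phase, and a barrier is counted from the reactant at its lowest located minimum. For the overall change, the calculation gives a -9.3 kcal/mol reaction energy in enthalpy between the separate, relaxed molecules of the two sides at ωB97M-V/def2-TZVP//B3LYP-D3(BJ)/def2-SVP in the gas phase. To get across, the molecule has to clear a barrier in enthalpy above the reactant at its lowest located minimum at ωB97M-V/def2-TZVP//B3LYP-D3(BJ)/def2-SVP in the gas phase that comes to 28.5 kcal/mol. The blind forecast of 27.0 kcal/mol for the barrier in enthalpy above the reactant at its lowest located minimum at ωB97M-V/def2-TZVP//B3LYP-D3(BJ)/def2-SVP in the gas phase lies 1.5 kcal/mol under the calculated value and counts as a hit.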